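I begin with what the forecaster saw and what it did not. It saw the structures and no number of the calculation. I write the reaction down before anything else: `[n:1]1([CH2:5])ccc(C(c2cn(C)c3c2cccc3)=O)c1.C(OC)([CH:9]=[CH2:8])=O>>c1c2c(ccc1)n(cc2C(c1cc[n:1]([CH2:5][CH2:8][CH:9]C(=O)OC)c1)=O)C`. As drawn, the step is an addition of a carbon radical to an alkene bearing an acceptor group.

I read the drawing. C5 is the methylene carbon on the ring nitrogen N1. C8 is the terminal carbon of the alkene. C9 carries the ester group. C5-C8 forms, and C8-C9 falls to a single bond. The new radical centre is C9.

Now the forecaster's reasoning, one step at a time. The forecaster reasoned that the nitrogen would give the radical at C5 moderate stabilisation. It thought the radical would stay fairly nucleophilic. The forecaster argued that a sigma bond replacing a pi bond should make the step clearly exothermic. It also expected the ester group to stabilise the radical at C9. The forecaster concluded that the transition state should be early with a long forming bond. For the barrier, the forecaster reasoned from the addition of small alkyl radicals to acrylates. It expected two effects to raise that value. Part of the stabilisation at C5 should be lost at the transition state. The attraction between the two partners should be lost there too.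

Now I turn to the calculation. My question is the forming bond. The transition state has C5-C8 measuring 2.27 Å in the transition structure. The forecast of 2.28 Å for C5-C8 lay 0.01 Å too long. The product has C5-C8 at 1.54 Å at the path's end.

Two further bonds deserve a look. For C8-C9 I note C8-C9 measuring 1.32 Å at the reactant end, a C8-C9 distance of 1.35 Å in the transition state and a C8-C9 distance of 1.48 Å at the product end of the path. For N1-C5 I note N1-C5 at 1.37 Å in the path's first minimum, an N1-C5 distance of 1.37 Å in the transition structure and an N1-C5 distance of 1.45 Å at the product end of the path.

That settles the geometry. I move on to the energy. For this part, gas-phase electronic energy is meant, measured from the two partners' complex. OrbMol v2 (a neural network potential) supplied the energies and coordinates.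

I take the overall energy change next. The step comes with a reaction energy of -22.9 kcal/mol, from the first minimum to the last.

One question remains: how high is the climb? This step has a 5.4 kcal/mol barrier. The blind guess of 9.0 kcal/mol for the barrier ended up 3.6 kcal/mol too high. The barrier is counted from a single arrangement and conformer of the partners, and a lower one is not ruled out. The potential aims to copy ωB97M-V with def2-TZVPD.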